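How far along its path does the saddle point of this step lie, and where does that place the step among those of its class?

The groups at the reacting atoms can be read straight off the drawn reaction, `O=c1o[cH:4][cH:8][cH:7][c:5]1C(F)(F)F.FC(F)(F)[C:1]#[CH:2]>>O=C1O[C@@H:4]2[CH:8]=[CH:7][C@@:5]1(C(F)(F)F)[C:1](C(F)(F)F)=[CH:2]2`.

As drawn, from left to right, this step is a Diels-Alder reaction of a 2-pyrone with an alkyne.

The pyrone is a six-membered ring of five carbons and one oxygen, and one of those carbons is a carbonyl carbon. C5 carries a trifluoromethyl group and is bonded to that carbonyl carbon. C4, at the other end of the reacting stretch of the ring, carries one hydrogen and is bonded to the ring oxygen. Between them lie C7, next to C5, and C8, next to C4, each with one hydrogen. In the alkyne, C1 carries the second trifluoromethyl group, and C2 is the terminal carbon with one hydrogen.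

Two bonds form in this step, and no bond breaks. C5-C1 is a new bond between two carbons that each bear a trifluoromethyl group. C4-C2 is a new bond between two carbons that each bear one hydrogen. Written with localised double bonds, the pyrone has C5-C7 and C8-C4 as double bonds and C7-C8 as a single bond. In the product, C5-C7 drops to a single bond, C8-C4 drops to a single bond, and C7-C8 rises to a double bond. C1-C2, a triple bond in the alkyne, is a double bond in the product.

The product is bridged, and C4 and C5 are its bridgeheads. Three bridges link them: C8 and C7 with their double bond, C2 and C1 with theirs, and the ring oxygen with the carbonyl carbon. C5 now has four carbon neighbours: the carbonyl carbon, C7, C1 and the carbon of its trifluoromethyl group. C4 has the ring oxygen, C8, C2 and its hydrogen. The two trifluoromethyl groups stand on neighbouring carbons, C5 and C1, and the carbonyl group stays on C5.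

At B3LYP-D3(BJ)/def2-SVP in the gas phase: electronic energies, counted from the complex of the two partners; a bond's progress is the share made of its change in Wiberg bond order between the path's two ends.

The step has a barrier of 24.1 kcal/mol and a reaction energy of -34.8 kcal/mol.

At the saddle point C5-C1 measures 2.42 Å (bond order 0.27) and C4-C2 measures 2.11 Å (bond order 0.38).

At the saddle point the two forming bonds have come 33% of their way on the mean; its class, 234 steps computed alike, has a median of 33%, with eight of ten from 31% to 35%: this step lies inside that span.

Halved at the median of their reaction energies, -32.0 kcal/mol, these steps show a median of 32% at the saddle points of the more downhill half and of 34% in the other half: in this class the bonds have come less far at the saddle points of the more downhill steps; this step is of the more downhill half.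

From class to class: of the 159 classes computed alike, the third whose median reaction energies are the most downhill (-108.0 kcal/mol to -34.6 kcal/mol) has its classes' saddle points at a median of 26%, the middle third 39%, the third at the uphill end (-9.5 kcal/mol to +38.3 kcal/mol) 51%; this step's class, at -32.0 kcal/mol, is of the middle third; for related steps textbooks know this direction, the more downhill the earlier the saddle point, as the Hammond postulate.

A next step of this step's class has 2 points to allow for around the class's median: eight of ten or more of its steps keep within that; less far the more downhill that next step is.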